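`CNC(=O)/[CH:4]=[CH:2]\[O:9][CH2:5][CH:6]=[CH2:7]`

Six atoms carry every change of this step: C4, C2, O9, C5, C6 and C7, which at the saddle point form a ring of six atoms in a boat shape, with the amide carbonyl group s-trans to the reacting C4-C2 double bond. The reactant `CNC(=O)/[CH:4]=[CH:2]\[O:9][CH2:5][CH:6]=[CH2:7]` holds them as an open chain, with the methylamide group on C4 and the allyl group on O9. In the product `CNC(=O)[C@@H:4]([CH2:7][CH:6]=[CH2:5])[CH:2]=[O:9]` the allyl group is attached to C4 through C7, and O9 belongs to an aldehyde. Reading the two structures side by side, C4-C7 forms and O9-C5 breaks. C2-O9 rises to a double bond, and C5-C6 rises to a double bond as well. C4-C2 drops to a single bond, and C6-C7 drops to a single bond. One bond forms and one breaks in the same step, and the product has a new stereocentre at C4.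

How high is the saddle point above the reactant, and how does the answer depend on the level chosen for the energy? A convention is needed before any value is quoted: barriers are counted from the reactant at its lowest located minimum; unless something else is named they are given in electronic energy, in the gas phase, at B3LYP-D3(BJ)/def2-SVP. The saddle point and the minima on both sides were optimised at B3LYP-D3(BJ)/def2-SVP, and every other level enters as a single point on those geometries. For the geometry's own level the calculation yields a barrier of 26.8 kcal/mol in electronic energy above the reactant at its lowest located minimum at B3LYP-D3(BJ)/def2-SVP in the gas phase, and beside it stands a reaction energy in electronic energy between the separate, relaxed molecules of the two sides at B3LYP-D3(BJ)/def2-SVP in the gas phase that comes to -16.5 kcal/mol.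

What does the second basis set give with the same functional? The single points return a barrier of 25.5 kcal/mol in electronic energy above the reactant at its lowest located minimum at B3LYP-D3(BJ)/def2-TZVP//B3LYP-D3(BJ)/def2-SVP in the gas phase. Set against the geometry's own level, in electronic energy in the gas phase, the change from B3LYP-D3(BJ)/def2-SVP to B3LYP-D3(BJ)/def2-TZVP//B3LYP-D3(BJ)/def2-SVP lowers the barrier, counted from the reactant at its lowest located minimum, by 1.3 kcal/mol. The energy of the step here is a reaction energy in electronic energy between the separate, relaxed molecules of the two sides at B3LYP-D3(BJ)/def2-TZVP//B3LYP-D3(BJ)/def2-SVP in the gas phase that comes to -15.0 kcal/mol.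

Two further levels remain. One of them leads to a barrier of 33.7 kcal/mol in electronic energy above the reactant at its lowest located minimum at M06-2X/6-31G(d)//B3LYP-D3(BJ)/def2-SVP in the gas phase. As for the shift, in electronic energy in the gas phase, the change from B3LYP-D3(BJ)/def2-SVP to M06-2X/6-31G(d)//B3LYP-D3(BJ)/def2-SVP raises the barrier, counted from the reactant at its lowest located minimum, by 6.9 kcal/mol. The other one has a barrier of 34.2 kcal/mol in electronic energy above the reactant at its lowest located minimum at ωB97X-D/def2-SVP//B3LYP-D3(BJ)/def2-SVP in the gas phase. For this level, in electronic energy in the gas phase, the change from B3LYP-D3(BJ)/def2-SVP to ωB97X-D/def2-SVP//B3LYP-D3(BJ)/def2-SVP raises the barrier, counted from the reactant at its lowest located minimum, by 7.3 kcal/mol.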